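`C[Si](C)(C)[C@H:6]1[CH:2]=[C:7](C(F)(F)F)[O:3]1>>C[Si](C)(C)/[CH:6]=[CH:2]/[C:7](C(F)(F)F)=[O:3]`

`FC(F)(F)[C:7]1=[CH:2][C@@H:6](C2CC2)[O:3]1>>FC(F)(F)[C:7](/[CH:2]=[CH:6]/C1CC1)=[O:3]`

As drawn, from left to right, either reaction is a four-electron ring opening of a 2H-oxete.

One group separates the two structures: the trimethylsilyl member has a trimethylsilyl group on C6, and the cyclopropyl member has a cyclopropyl ring on that same carbon. Silicon is bonded straight to C6 in the one, a ring carbon in the other. Everything else in the drawings is shared. Each starting material is a four-membered ring of three carbons and one oxygen, with one double bond in the ring. In both members the ring runs C6, C2, C7, O3 and back to C6, with the double bond between C2 and C7. C7 carries a trifluoromethyl group, and C2 and C6 carry one hydrogen each. In both reactions O3-C6 breaks, which opens the ring, and no bond forms between atoms that were apart. O3-C7 rises to a double bond, C2-C6 rises to a double bond, and C7-C2 drops to a single bond. The changed group sits on C6, an atom that loses a bond, at one end of the bond that breaks. Each product is an open-chain ketone: C7 is the carbonyl carbon, bearing the trifluoromethyl group, and C2 links it to C6 through a trans alkene that ends in the trimethylsilyl or cyclopropyl group.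

The energies at both levels rest on the geometries optimised at B3LYP-D3(BJ)/def2-SVP; two barriers that lie 1.0 kcal/mol or less apart count as too close to call; for either member a barrier is the height above the reactant at its lowest located minimum; the barriers are given in electronic energy, in the gas phase.

The trimethylsilyl member's barrier stands at 31.2 kcal/mol and the cyclopropyl member's at 22.4 kcal/mol at M06-2X/def2-TZVP: the two lie 8.8 kcal/mol apart, and the cyclopropyl member has the lower barrier.

The barriers at ωB97M-V/def2-TZVP are 28.3 kcal/mol for the trimethylsilyl member and 20.4 kcal/mol for the cyclopropyl member; the cyclopropyl member's is the lower by 7.9 kcal/mol.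

Set against M06-2X/def2-TZVP, ωB97M-V/def2-TZVP moves the trimethylsilyl member's barrier by -2.9 kcal/mol and the cyclopropyl member's by -2.0 kcal/mol; the gap, the cyclopropyl member's barrier less the trimethylsilyl member's, goes from -8.8 kcal/mol to -7.9 kcal/mol: a move of 0.9 kcal/mol.

Taking the counted pairs of the class together, 367 pairs of 263 reactions, the median size of a barrier's move is 2.6 kcal/mol, that of a gap's move 0.2 kcal/mol; 0.4 kcal/mol or less is the move of eight gaps in ten; 295 of the pairs have a gap that is called at M06-2X/def2-TZVP: at ωB97M-V/def2-TZVP the order is kept in 287 of these, turned round in none and too close to call in 8; the count takes in this pair too.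

As for a further pair of this class, the gap at ωB97M-V/def2-TZVP is estimated as the gap at M06-2X/def2-TZVP, plus or minus 0.4 kcal/mol in eight cases of ten; the barriers themselves move at least twice as far: 2.6 kcal/mol in the median against 0.2 kcal/mol; what is counted is what the change of level does to a pair's gap, not the error of either level.

For this pair the gap's move is 0.9 kcal/mol: beyond the 0.4 kcal/mol that covers eight cases of ten; and the order stands: the lower barrier is the cyclopropyl member's at M06-2X/def2-TZVP and at ωB97M-V/def2-TZVP.

How often such an estimate holds was counted on some computed cases of the class; for further cases it may hold less often.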